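You asked what moves in this molecule and what the motion costs, and the answer starts with the structure: `Cn1c[c:4]([C:7](=[O:1])[C:5](=[O:3])[NH:8][c:6]2cccc3c(O)cccc32)c2ccccc21`. Begin at the methyl group on the indole nitrogen and walk across the indole to C4. There C7 is attached, a ketone carbon carrying O1, and C7-C5 leads on to C5, the amide carbon carrying O3. The chain between the ring systems therefore holds both carbonyl groups, bonded directly to each other. C5-N8 comes next, and N8 carries H8 and C6, the entry into a naphthalene with a hydroxyl group on its far ring. The motion is a rotation about the bond from carbon to nitrogen of an N-aryl amide. The drawing leaves several things open. Which group faces O3 at each end? Does C5-N8 stretch on the way round? Does the nitrogen stay flat? Does H8 stay near O1? Does anything else turn along with this bond? A neural network potential named OrbMol v2 provided the structures and energies. Take the two ends of the motion in turn. C6 and H8 trade places: C6 is on the side of O3 in the first minimum, H8 in the second minimum. At the saddle point both groups on N8 lean toward O3, one on each face of the carbonyl plane. Two torsions trace the path. The torsion O3-C5-N8-H8 moves from about -175° through 73° in the transition structure to about 5°. In the first minimum the torsion O3-C5-N8-C6 is about -5°, at the saddle point -61°, in the second minimum about -170°. Now read the atoms around the bond. In the first minimum C5-N8 is 1.35 Å, at the saddle point 1.43 Å, in the second minimum 1.36 Å. The sum of the three bond angles at N8 goes from 359° in the first minimum to about 345° in the transition structure and to 360° in the second minimum. C5-O3 reads 1.20 Å at the transition state, against 1.22 Å in the first minimum and 1.22 Å in the second minimum. At the saddle point H8···O1 measures 3.5 Å; it is 2.1 Å in the first minimum and 3.8 Å in the second minimum. The rest of the chain takes part too. A turn about C7-C5 comes with the motion. The departure from flat about C7-C5 passes from about 5° in the first minimum to about 35° at the transition state and to about 50° in the second minimum. The potential imitates ωB97M-V in def2-TZVPD. The group joined through N8-C6 turns as well. Energies are gas-phase electronic energy, measured from the first minimum. The step opens with a climb of 22.7 kcal/mol to the saddle point. The path began from one initial conformer. The step ends 4.9 kcal/mol above its start. The second minimum then faces a return barrier of 17.8 kcal/mol. Just one of the two paths over the top was computed.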